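Look at the reaction as drawn: `O=[N+]([O-])c1cccc(/[CH:3]=[CH:7]/[CH:9]=[CH:6]\[CH:8]=[CH2:5])c1>>O=[N+]([O-])c1cccc([C@@H:3]2[CH2:5][CH:8]=[CH:6][CH:9]=[CH:7]2)c1`. What sits on the reacting atoms? At one end of the chain, C3 carries a benzene ring, and that ring bears a nitro group meta to the chain. C3 also has one hydrogen. At the other end, C5 is a methylene end with two hydrogens and no substituent. The chain runs C3, C7, C9, C6, C8, C5, and each of the four inner carbons carries one hydrogen and nothing else. So the only substituent on the six reacting carbons is the nitrophenyl group on C3. And the double bonds? The reactant holds three of them, alternating with single bonds: C7-C3, C6-C9 and C5-C8. The middle one, C6-C9, is drawn with C7 and C8 on the same side, and C7-C3 is drawn with the nitrophenyl group and C9 on opposite sides.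

The step drawn here, read from left to right, is a 6 pi electrocyclic ring closure.

What does that mean, atom by atom? The two ends of the chain meet, and C5-C3 forms. That is the one new bond of the step, and you will find no bond that breaks outright. Each of the three drawn double bonds changes: C7-C3 drops to a single bond, C6-C9 drops to a single bond, and C5-C8 drops to a single bond. The two single bonds between them go the other way: C9-C7 rises to a double bond, and C8-C6 rises to a double bond.

Now read the product, `O=[N+]([O-])c1cccc([C@H:3]2[CH:7]=[CH:9][CH:6]=[CH:8][CH2:5]2)c1`. It is a six-membered carbon ring holding two double bonds joined by one single bond. Where has the nitrophenyl group gone? It stays on C3, which keeps its hydrogen and is now bonded to both C5 and C7, and the drawing gives C3 a defined configuration. C5 is now a ring methylene between C3 and C8, still with its two hydrogens. The nitro group stays on the benzene ring, meta to the new ring. One new bond and five bonds that change order: that is the whole of the step as drawn.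

A bond's progress is the share made of its change in Wiberg bond order from end to end of the path; the energies, electronic, in the gas phase, at B3LYP-D3(BJ)/def2-SVP, count from the minimum at the reactant end of the path. This step's barrier is 18.9 kcal/mol and its reaction energy -19.4 kcal/mol. The saddle point in numbers: C5-C3 2.28 Å (bond order 0.40). The forming bond has come 39% of its way at the saddle point; the 174 steps of its class computed alike show a median of 40%, eight of ten between 37% and 41%: this step lies inside that span. These steps split at their median reaction energy, -22.7 kcal/mol: the more downhill half has its saddle points at a median of 41%, the other half at 39%: 2 points apart, the more downhill half the further along, but step by step the tie is weak (a correlation of -0.45 between reaction energy and progress; short of -0.50): in this class the two halves do not part clearly; this step is of the less downhill half. Its class beside two others computed alike, in the order of their median reaction energies; each gives that median and the median of how far the bonds have come at the saddle points: an epoxidation of an alkene by a peracid (the Prilezhaev reaction), 120 steps: -52.6 kcal/mol, 28%; this step's class, 174 steps: -22.7 kcal/mol, 40%; a retro-hetero-Diels-Alder loss of carbon dioxide from a 3,6-dihydro-2-pyranone to a diene, 409 steps: -0.4 kcal/mol, 53%. A next step of this step's class has 3 points to allow for around the class's median: eight of ten or more of its steps keep within that.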